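The forecaster had the drawn structures, the list of bonds that change, and the method to be used; it had no energy, no distance and no bond order from the calculation. The starting material is `CC(C)(C)[C:8]([S:2][CH2:9][CH:5]=[CH2:7])=[CH2:6]`, and it goes to `CC(C)(C)[C:8](=[S:2])[CH2:6][CH2:7][CH:5]=[CH2:9]`. Sulfur S2 carries two carbon arms. One arm runs from C9 through C5 to the terminal methylene C7. The other is C8, which bears the tert-butyl group and the terminal methylene C6. In the product C6-C7 is a new bond and S2-C9 is lost. C8-S2 rises to a double bond, C9-C5 rises to a double bond, C6-C8 drops to a single bond and C5-C7 drops to a single bond. The six labelled atoms make up the ring of the transition state, and its shape is a chair.

From the structures alone, the forecaster reasoned that the bond from sulfur to the allyl carbon is long and weak and should stretch cheaply. It reasoned that this should put the barrier below that of the oxygen analogue. The forecaster argued that the carbon-sulfur double bond of the product is weak, so that the reaction should release less energy than the oxygen version. The transition state was therefore expected to sit neither toward the reactant side nor toward the product side. The forecaster thought that both partial bonds would be partly made and partly undone there. The breaking bond was expected to be the longer of the two, because bonds to sulfur are long in the forecaster's view. The tert-butyl group stands on neither reacting terminus, and the forecaster expected it to change the barrier only slightly.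

Now to what the calculation delivers, starting with geometry. The optimised saddle point has a single imaginary frequency of 394i cm-1, and the path has a single stage. The new carbon-carbon contact appears as C6-C7 at 2.15 Å at the transition state, against C6-C7 at 1.55 Å at the product end of the path. For this distance, the blind forecast of 2.28 Å for C6-C7 at the transition state is 0.13 Å longer than the calculated value and counts as a hit. The bond from sulfur starts as S2-C9 at 1.86 Å at the reactant end of the path and is found as S2-C9 at 2.37 Å at the transition state. The forecast of 2.48 Å for S2-C9 is 0.11 Å longer than the calculated value and counts as a hit.

How far has the bonding changed at that point? A word on definitions: the charges are IAO charges and the bond orders are of Wiberg's kind, in the IAO basis, at B3LYP-D3(BJ)/def2-SVP. The two partial bonds appear as C6-C7 with a bond order of 0.42 at the transition state and S2-C9 with a bond order of 0.44. Around the rest of the ring stand C8-S2 with a bond order of 1.37, C9-C5 with a bond order of 1.46 and C6-C8 with a bond order of 1.48, and the remaining ring bond is C5-C7 with a bond order of 1.45. In terms of progress, C6-C7 has covered 43% of the way to its product bond order, and S2-C9 has covered 53% of the way to its product bond order. Further, on average the two forming and breaking bonds stand at 48% of their change in bond order, and the structure shows a synchronicity of 0.89 at the transition state. On where the saddle point lies along the path, the blind forecast that the transition state would be central holds: the saddle point is central.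

Sulfur is the atom whose charge is worth a look: the analysis has S2 with a charge of 0.07 e at the reactant end of the path and S2 with a charge of -0.07 e at the transition state.

That leaves the energies, and here unless something else is named, an energy here is an electronic energy at ωB97M-V/def2-TZVP on geometries from B3LYP-D3(BJ)/def2-SVP in the gas phase, and a barrier is counted from the minimum at the reactant end of the path. Between the two ends the computed result is a -3.1 kcal/mol reaction energy in electronic energy between the minima at the two ends of the path at ωB97M-V/def2-TZVP//B3LYP-D3(BJ)/def2-SVP in the gas phase. The climb to the chair comes out as a barrier of 25.4 kcal/mol in electronic energy above the minimum at the reactant end of the path at ωB97M-V/def2-TZVP//B3LYP-D3(BJ)/def2-SVP in the gas phase. Regarding that height, the blind forecast of 26.0 kcal/mol for the barrier in electronic energy above the minimum at the reactant end of the path at ωB97M-V/def2-TZVP//B3LYP-D3(BJ)/def2-SVP in the gas phase lies 0.6 kcal/mol over the calculated value and counts as a hit.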